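Where along this step does the transition state lie, and how high does it stand?

The step as drawn is `C[C:9](=[O:3])[CH-:5][N+:4]#[C:1]C(F)(F)F>>C[c:9]1[o:3][c:1](C(F)(F)F)[n:4][cH:5]1`. As drawn, from left to right, this step is a ring closure of a C-acyl nitrile ylide to an oxazole.

Which bonds have to change? On the left, C9 carries a methyl group and the carbonyl oxygen O3. C9 is joined to C5, which bears one hydrogen and the formal negative charge. C5 is joined to N4, which bears the formal positive charge, and N4 is triply bonded to C1, which carries the trifluoromethyl group. O3 and C1 are the two ends of a chain running through C9, C5 and N4, so a ring closes when these two atoms bond. The ring drawn in the product has five members. As drawn, C1-O3 forms and nothing breaks.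

The drawing also asks for changes around the ring. C9-O3 drops to a single bond. C5-C9 gains double-bond character. C1-N4 is drawn triple on the left and sits inside the ring on the right. The methyl group stays on C9, and the trifluoromethyl group stays on C1.

How close are the two ends at the transition state? The optimised structure has C1-O3 measuring 2.45 Å at the transition state. For comparison, the closed ring has C1-O3 measuring 1.35 Å at the product end of the path.

How far has the new bond come? Here, by bond order is meant the Wiberg bond order in the IAO basis, by charge the IAO charge, at B3LYP-D3(BJ)/def2-SVP. The calculation finds a C1-O3 bond order of 0.19 at the transition state, and C1-O3 has covered 12% of the way to its product bond order.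

What of the bonds around the ring at that point? The same structure carries a C9-O3 bond order of 1.72, a C1-N4 bond order of 2.02 and a C5-C9 bond order of 1.10.

Has electron density passed from the oxygen to the carbon it attacks? For the oxygen, the calculation assigns O3 with a charge of -0.41 e at the reactant end of the path, and then O3 with a charge of -0.41 e at the transition state. For the carbon, it assigns C1 with a charge of -0.04 e at the reactant end of the path, and then C1 with a charge of 0.02 e at the transition state.

That settles the position along the path: the transition state is early.

Now the height. What follows is electronic energy at ωB97M-V/def2-TZVP on geometries from B3LYP-D3(BJ)/def2-SVP in the gas phase wherever nothing else is named, with each barrier counted from the minimum at the reactant end of the path. Does the answer depend on the method used for the energy? Keeping the structures of the saddle point and of the minima on both sides as B3LYP-D3(BJ)/def2-SVP gave them, the barrier in electronic energy above the minimum at the reactant end of the path in the gas phase is 3.2 kcal/mol at B3LYP-D3(BJ)/def2-SVP, 3.4 kcal/mol at B3LYP/6-31G(d), 4.2 kcal/mol at M06-2X/6-31G(d), 4.0 kcal/mol at PBE0-D3(BJ)/def2-TZVP and 3.3 kcal/mol at ωB97M-V/def2-TZVP.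

Does a surrounding continuum change the picture? Going from the gas phase to a conductor-like polarizable continuum model of toluene at B3LYP-D3(BJ)/def2-SVP, in electronic energy, moves the barrier, counted from the reactant at its lowest located minimum, by 0.5 kcal/mol, which counts as about the same. Going from the gas phase to a conductor-like polarizable continuum model of acetonitrile at B3LYP-D3(BJ)/def2-SVP, in electronic energy, moves the barrier, counted from the reactant at its lowest located minimum, by 0.7 kcal/mol, which counts as about the same. Going from the gas phase to the SMD (solvation model based on density) continuum model of acetonitrile at B3LYP-D3(BJ)/def2-SVP, in electronic energy, raises the barrier, counted from the reactant at its lowest located minimum, by 1.1 kcal/mol.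

Where does the step end, once the ring is closed? The calculation places the two ends of the path apart with a -50.3 kcal/mol reaction energy in electronic energy between the minima at the two ends of the path at ωB97M-V/def2-TZVP//B3LYP-D3(BJ)/def2-SVP in the gas phase.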